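`CS(=O)(=O)/[CH:3]=[CH:4]/[CH:1]=[CH2:9].N#C[C:2]#[C:8]C#N>>CS(=O)(=O)[C@H:3]1[CH:4]=[CH:1][CH2:9][C:2](C#N)=[C:8]1C#N`

`C/[CH:3]=[CH:4]/[CH:1]=[CH2:9].N#C[C:2]#[C:8]C#N>>C[C@H:3]1[CH:4]=[CH:1][CH2:9][C:2](C#N)=[C:8]1C#N`

The two reactions shown share their class: either one, taken from left to right as drawn, is a Diels-Alder reaction with an alkyne as the dienophile.

One group is exchanged between the two structures: the methylsulfonyl member carries a methylsulfonyl group on C3, and the methyl member carries a methyl group there. The left-hand side of each reaction holds two molecules. One is an open chain of four carbons, C9, C1, C4 and C3, with double bonds C9-C1 and C4-C3 joined by the single bond C1-C4; C9 is a methylene end. The other, the same in both members, is an alkyne with the triple bond C2-C8 and a cyano group on each of these two atoms. The right-hand side of each reaction holds one molecule, a six-membered ring of C3, C4, C1, C9, C2 and C8. Two bonds are new there: C9-C2 and C3-C8. No pair of bonded atoms comes apart. C9-C1 drops to a single bond, and so does C4-C3; C1-C4 rises to a double bond; C2-C8 drops to a double bond. On both sides the changed group sits directly on C3, an atom whose bonds change: at the chain end on the left-hand side, and on the ring atom of the new bond C3-C8 on the right-hand side.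

For both members the reaction energy is taken between the separate, relaxed molecules of the two sides, right-hand side less left-hand side; reactants and products keep the structures optimised at B3LYP-D3(BJ)/def2-SVP, where their harmonic frequencies are computed as well; the four reaction energies are computed at B3LYP-D3(BJ)/def2-SVP for the gas phase; a difference of 1.0 kcal/mol or less is too close to call; above that, the lower reaction energy is the more negative or less positive one; each free energy is that of ideal gases at 1 atm and 298.15 K; both reactions join two molecules into one; the entropy lost with the free motion of two molecules enters only the free energy, with a plus sign.

In electronic energy, -69.7 kcal/mol is computed as the reaction energy of the methylsulfonyl member, -65.2 kcal/mol as that of the methyl member: the methylsulfonyl member is lower in reaction energy by 4.5 kcal/mol.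

The reaction energies in free energy are -53.2 kcal/mol (the methylsulfonyl member) and -48.7 kcal/mol (the methyl member); the methylsulfonyl member's reaction energy is the lower of the two, by 4.5 kcal/mol.

On paper, the methyl member's reaction forwards and the methylsulfonyl member's backwards add up to an exchange, whose energy is the methyl member's reaction energy less the methylsulfonyl member's.

The shifts from electronic energy to free energy are +16.5 kcal/mol (the methylsulfonyl member) and +16.5 kcal/mol (the methyl member): the difference stays at +4.5 kcal/mol, the same to the tenth.

Within the class (67 counted pairs from 89 reactions), signs aside, the median is 16.5 kcal/mol for a reaction energy's shift and 0.4 kcal/mol for a difference's change, and 0.6 kcal/mol bounds the change in eight pairs out of ten; for the 53 pairs that can be ranked in electronic energy, the ranking in free energy is the same in 51, reversed in none and too close to call in 2; this pair is part of that count.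

If a further pair from the class is to be judged, carry the difference in electronic energy over unchanged; eight times out of ten the difference in free energy lies within 0.6 kcal/mol of that; in 51 of the 53 ranked pairs the lower member stays the same; for a single reaction energy the median shift is 16.5 kcal/mol, two times the difference's 0.4 kcal/mol or more; what is measured is the change of the kind of energy, not the error of the harmonic treatment.

The rule holds exactly here: the difference is the same to the tenth at both settings; the methylsulfonyl member stays the lower member, in electronic energy and in free energy.

How often such an estimate holds was counted on some computed cases of the class; for further cases it may hold less often.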